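`N/[C:6](=[N:8]/[H])[CH2:5][CH:2]=[O:9]`

Six atoms make up the ring in which the bonds change: H8, N8, C6, C5, C2 and O9. In the reactant `N/[C:6](=[N:8]/[H])[CH2:5][CH:2]=[O:9]` five of the six links of this ring are already bonds. H8 is bonded to the imine nitrogen N8, N8 is doubly bonded to C6, C6 carries an amino group and is joined to the methylene carbon C5, C5 is joined to the aldehyde carbon C2, and C2 is doubly bonded to O9. The sixth link, between O9 and H8, is open. The products are `[OH:9][CH:2]=[CH2:5]` and `N[C:6]#[N:8]`. Reading the two sides against each other gives the list of changes. O9-H8 forms. N8-H8 breaks. C5-C6 breaks, and with it the chain falls into two molecules. Around the ring the remaining bonds shift: C6-N8 goes from a double to a triple bond, C5-C2 rises to a double bond, and C2-O9 drops to a single bond. The amino group stays on C6 throughout and takes no part in the ring.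

Three questions are open. Where on the path does the transition state lie? How does the passage of H8 from N8 to O9 stand at that place? How high is the barrier?

Two conventions come before any number. For the bonds, by bond order is meant the Wiberg bond order in the IAO basis. For the energies, what follows is electronic energy at B3LYP-D3(BJ)/def2-SVP in the gas phase wherever nothing else is named, with each barrier counted from the minimum at the reactant end of the path.

As to the form of the path, the path has a single stage. The place to look at is the point where H8 stands between its two partners, and there the things to read are the two distances from H8 and the length of the carbon-carbon link that holds the two fragments. In the calculation, at 51% of the stretch of the path in which the bonds change the electronic energy at B3LYP-D3(BJ)/def2-SVP in the gas phase is 40.2 kcal/mol above the minimum at the reactant end of the path, with O9-H8 at 1.22 Å (bond order 0.40), N8-H8 at 1.25 Å (0.48), C5-C6 at 2.18 Å (0.35). The saddle point is close by on the path: the transition state comes at 52% of the stretch of the path in which the bonds change. Measured on the bonds themselves, judged by how far the bond changes have come, the transition state is central. For the hydrogen transfer, at the transition state, N8-H8 and O9-H8 are about equally far along.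

The height of the saddle point can now be given. The path itself has a 40.4 kcal/mol barrier in electronic energy above the minimum at the reactant end of the path at B3LYP-D3(BJ)/def2-SVP in the gas phase. A single-point energy on the same geometries yields a 45.8 kcal/mol barrier in electronic energy above the minimum at the reactant end of the path at ωB97M-V/def2-TZVP//B3LYP-D3(BJ)/def2-SVP in the gas phase.

What remains is the product end. There the points of interest are whether H8 sits at a bonding distance from O9, how much contact it keeps with N8, and how widely C5 and C6 are separated once the enol and the cyanamide are two molecules. Near the end of the stretch, at 99% of the stretch of the path in which the bonds change the electronic energy at B3LYP-D3(BJ)/def2-SVP in the gas phase is 26.1 kcal/mol above the minimum at the reactant end of the path, with O9-H8 at 0.99 Å (bond order 0.75), N8-H8 at 1.77 Å (0.11), C5-C6 at 2.76 Å (0.02).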